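The drawing says what sits at each reacting atom: `C[C:4](=[O:10])[CH:5]=[C:2]=[O:6].CC[C:3]#[CH:7]>>CC[c:3]1[c:2](=[O:6])[cH:5][c:4](C)[o:10][cH:7]1`. As drawn, from left to right, this step is a [4+2] cycloaddition of an alpha-oxoketene with an alkyne to a 4H-pyran-4-one.

In the first molecule, `C[C:4](=[O:10])[CH:5]=[C:2]=[O:6]`, a methyl group sits on C4, and C4 also carries the carbonyl oxygen O10. This acetyl group hangs on C5. C5 has one hydrogen and a double bond to C2, the central carbon of the ketene, and C2 has a double bond to O6. Read along O10, C4, C5 and C2 and the bonds run double, single, double, so these four atoms are the four-atom unit of the cycloaddition, with O10 and C2 as its two ends.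

The second molecule, `[CH:7]#[C:3]CC`, is a terminal alkyne. C3 carries an ethyl group, C7 carries one hydrogen, and a triple bond joins them. The two alkyne ends are therefore different, and the drawn product shows which way round they meet the four-atom unit: O10 goes to the hydrogen-bearing C7, and C2 goes to the ethyl-bearing C3.

Two bonds form, O10-C7 and C2-C3. Within the four-atom unit, C4-C5 rises to a double bond, while O10-C4 drops to a single bond and C5-C2 drops to a single bond. C7-C3 goes from a triple bond to a double bond.

The product, `CC[c:3]1[cH:7][o:10][c:4](C)[cH:5][c:2]1=[O:6]`, holds a new six-membered ring with one oxygen in it. That oxygen is O10, and C2 now bears O6 as the ring carbonyl, with the ethyl group on the neighbouring C3.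

Gas phase, electronic energies, barriers from the separated molecules; the geometries come from B3LYP-D3(BJ)/def2-SVP. From M06-2X/def2-TZVP to ωB97M-V/def2-TZVP this step's barrier goes from 25.0 kcal/mol to 24.0 kcal/mol: by -1.0 kcal/mol. Of its class 127 steps are computed alike: for them that move has a median of -1.0 kcal/mol, and eight of ten lie between -1.6 kcal/mol and -0.3 kcal/mol: this step lies inside that span. Add the class's median to a barrier at M06-2X/def2-TZVP: in eight of ten or more of these steps the sum lay within 0.7 kcal/mol of the barrier at ωB97M-V/def2-TZVP; on a next step of the class allow for as much. For this step too the sum came within the allowance: 24.0 kcal/mol, 0.0 kcal/mol from its barrier at ωB97M-V/def2-TZVP; with nothing added the two barriers lie 1.0 kcal/mol apart; this step is itself among the 127 steps counted.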